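`C/[N+:8]([O-:3])=[CH:2]/c1cccc(Cl)c1.FC(F)(F)[C:9]#[CH:5]>>C[N:8]1[O:3][C:9](C(F)(F)F)=[CH:5][C@@H:2]1c1cccc(Cl)c1`

`C/[N+:8]([O-:3])=[CH:2]/c1ccccc1Cl.FC(F)(F)[C:9]#[CH:5]>>C[N:8]1[O:3][C:9](C(F)(F)F)=[CH:5][C@H:2]1c1ccccc1Cl`

The two reactions shown share their class: either one, taken from left to right as drawn, is a 1,3-dipolar cycloaddition of a nitrone to an alkyne.

The 3-chlorophenyl member and the 2-chlorophenyl member differ in one group, the aryl group on C2. In the 3-chlorophenyl member, one ring carbon lies between the carbon joined to C2 and the carbon bearing chlorine; in the 2-chlorophenyl member, those two carbons are directly bonded. The left-hand side of each reaction holds two molecules. In the nitrone, C2 is double-bonded to N8, which carries a methyl group and O3, with a formal positive charge on N8 and a formal negative charge on O3. The alkyne has a triple bond C5-C9, with a hydrogen on C5 and a trifluoromethyl group on C9. The right-hand side of each reaction holds one molecule, built on a five-membered ring that runs C2, C5, C9, O3, N8 and back to C2. Two bonds form in both reactions: C2-C5 and O3-C9. C2-N8 drops to a single bond, and C5-C9 stands as a double bond. No link between two atoms is gone, and the formal charges on N8 and O3 have disappeared. On both sides the changed group sits directly on C2, an atom whose bonds change. Its chlorine atom lies further off, on the aryl ring, outside the five-membered ring of the right-hand side.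

For both members the reaction energy is taken between the separate, relaxed molecules of the two sides, right-hand side less left-hand side; the four numbers rest on the structures optimised in the gas phase; lower means further towards the negative; at 1.0 kcal/mol or less apart, two reaction energies are too close to call; what is compared throughout is the electronic reaction energy at B3LYP-D3(BJ)/def2-SVP. In the gas phase, -47.7 kcal/mol is computed as the reaction energy of the 3-chlorophenyl member, -48.9 kcal/mol as that of the 2-chlorophenyl member; the two differ by 1.2 kcal/mol, with the 2-chlorophenyl member the lower. Taken in a conductor-like polarizable continuum model of acetonitrile, the reaction energy is -42.8 kcal/mol in the 3-chlorophenyl member's case and -44.7 kcal/mol in the 2-chlorophenyl member's: the 2-chlorophenyl member is lower in reaction energy by 1.9 kcal/mol. Run the 2-chlorophenyl member's reaction forwards and the 3-chlorophenyl member's backwards, on paper: the energy of that exchange is the 2-chlorophenyl member's reaction energy less the 3-chlorophenyl member's. The shifts from the gas phase to the conductor-like model of acetonitrile are +4.9 kcal/mol (the 3-chlorophenyl member) and +4.2 kcal/mol (the 2-chlorophenyl member); with its sign, the difference is -1.2 kcal/mol before and -1.9 kcal/mol after the change, 0.7 kcal/mol apart. The count for this class covers 301 pairs built from 307 reactions: a reaction energy shifts by 5.4 kcal/mol in the median, a difference by 0.4 kcal/mol (sizes only); eight in ten differences change by 1.0 kcal/mol at most; a lower member can be named in the gas phase in 193 pairs: in the conductor-like model of acetonitrile the same member is lower in 174, the other in none, and the call is too close in 19; that count includes this pair. If a further pair from the class is to be judged, the difference in the gas phase serves as the estimate in the conductor-like model of acetonitrile, to within 1.0 kcal/mol eight times out of ten; in 174 of the 193 ranked pairs the lower member stays the same; one reaction energy alone shifts by 5.4 kcal/mol in the median, at least double the 0.4 kcal/mol of a difference; what is measured is the change of medium, not the error of the continuum model. Carried over unchanged, this pair's difference would be off by 0.7 kcal/mol, within the 1.0 kcal/mol allowed; and the 2-chlorophenyl member keeps the lower reaction energy from the gas phase to the conductor-like model of acetonitrile.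

How often such an estimate holds was counted on some computed cases of the class; for further cases it may hold less often.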